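`CC(=O)[C:8]#[N+:3][O-:6].CC(=O)[C:2](C)=[CH2:7]`

Two bonds have to be made in this step: C8-C2 forms and O6-C7 forms. No bond is cleaved outright. The partners are `CC(=O)[C:8]#[N+:3][O-:6]` and `CC(=O)[C:2](C)=[CH2:7]`, and the whole change is written `CC(=O)[C:8]#[N+:3][O-:6].CC(=O)[C:2](C)=[CH2:7]>>CC(=O)[C:8]1=[N:3][O:6][CH2:7][C@:2]1(C)C(C)=O`.

In the three-atom partner, C8 bears an acetyl group and is drawn with a triple bond to N3. N3 carries a formal positive charge and O6 a formal negative charge. In the alkene partner, C2 bears a methyl group and an acetyl group, and C7 is an unsubstituted methylene end. In the product `CC(=O)[C:8]1=[N:3][O:6][CH2:7][C@:2]1(C)C(C)=O`, C8 is attached to C2 and O6 is attached to C7, so a ring closes. Its members are C8, N3, O6, C7 and C2. As drawn, C8-N3 drops to a double bond, and C2-C7 drops to a single bond. C2 ends up with four carbon neighbours and becomes a stereocentre. At the saddle point the reacting atoms form a ring of five atoms.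

The drawing leaves several things open. Does the path pass through an intermediate, or does it run straight through? Where on the path does the transition state lie? How high is the barrier? How long are the two new bonds at the top, and how long are they on the product side?

Two conventions are needed to follow the path. For the electronic structure, charges are IAO charges and bond orders are Wiberg bond orders in the IAO basis. For the energetics, the level is B3LYP-D3(BJ)/def2-SVP in the gas phase and the energies are given in electronic energy, unless something else is named; a barrier is counted from the complex of the two partners.

On the shape of the profile, the path runs in one stage. The next thing to locate is the top of that profile, and the transition state lies at 33% of the stretch of the path in which the bonds change. Judged by how far the bond changes have come, the transition state is early.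

What matters in the molecule at this place is the separation of C8 from C2 and of O6 from C7, with the bond order that each contact has reached. In the computed path, 33% into the stretch of the path in which the bonds change, the electronic energy at B3LYP-D3(BJ)/def2-SVP in the gas phase stands at 15.3 kcal/mol above the complex of the two partners; C8-C2 is 2.26 Å long (bond order 0.26), O6-C7 is 2.31 Å long (0.22).

The height of the climb comes out as a 15.3 kcal/mol barrier in electronic energy above the complex of the two partners at B3LYP-D3(BJ)/def2-SVP in the gas phase. A single-point energy on the same geometries yields a 17.8 kcal/mol barrier in electronic energy above the complex of the two partners at ωB97M-V/def2-TZVP//B3LYP-D3(BJ)/def2-SVP in the gas phase.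

Beyond the saddle point the question is where each new bond reaches the midpoint of its change. For the carbon-carbon contact, C8-C2 reaches half of its change at 49% of the stretch of the path in which the bonds change. For the oxygen-carbon contact, O6-C7 reaches half of its change at 55% of that stretch.

The last place to inspect lies on the product side of the path. There the same two distances and bond orders are to be read again, along with the position of the energy relative to the complex. According to the calculation, 75% into the stretch of the path in which the bonds change, the electronic energy at B3LYP-D3(BJ)/def2-SVP in the gas phase stands at 5.8 kcal/mol below the complex of the two partners; C8-C2 is 1.78 Å long (bond order 0.78), O6-C7 is 1.90 Å long (0.66).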